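Which bonds have to be made and broken in `C1COC([C@H:5]([CH:7]=[CH2:6])[O:2][C:8]#[N:9])O1>>C1COC(/[CH:5]=[CH:7]/[CH2:6][N:9]=[C:8]=[O:2])O1`? The bond to be made is N9-C6, and the bond to be broken is O2-C5.

As drawn, from left to right, this step is a [3,3]-sigmatropic rearrangement of an allylic cyanate or thiocyanate to an isocyanate or isothiocyanate.

What does the reactant carry at its reacting atoms? C5 is a stereocentre as drawn. It bears one hydrogen, O2, the vinyl carbon C7 and a carbon of a dioxolane ring, the one that stands between the two ring oxygens. That ring has five atoms: two oxygens and three carbons. O2 joins C5 to C8, and C8 is triply bonded to N9, which ends the chain as a terminal nitrogen. C7 bears one hydrogen and is doubly bonded to C6, a terminal methylene carbon.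

Which other bonds change their order? Four bonds link the same atoms on both sides of the arrow and are drawn differently. C8-O2 rises to a double bond. C5-C7 rises to a double bond. N9-C8 drops to a double bond. C7-C6 drops to a single bond.

Where do the reacting atoms stand at the saddle point? O2, C8, N9, C6, C7 and C5 form a ring of six atoms there, closed by N9-C6 on one side and O2-C5 on the other.

What is new in the product `[O:2]=[C:8]=[N:9][CH2:6]/[CH:7]=[CH:5]/C1OCCO1`? C6 now bears N9, and the isocyanate chain runs from this methylene carbon through C8 to O2 at its end. C5 now bears one hydrogen, the ring carbon and a double bond to C7, drawn E. The dioxolane ring passes through the step untouched.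

Gas phase, electronic energies, barriers from the reactant at its lowest located minimum; the geometries come from B3LYP-D3(BJ)/def2-SVP.

Between B3LYP-D3(BJ)/def2-SVP and B3LYP-D3(BJ)/def2-TZVP this step's barrier moves by -2.7 kcal/mol: from 13.9 kcal/mol to 11.2 kcal/mol.

Among the 165 steps of its class computed alike the median move is -2.1 kcal/mol; between -2.6 kcal/mol and -0.8 kcal/mol lie eight of ten: this step lies under the lower end of that span.

The barrier at B3LYP-D3(BJ)/def2-SVP with the class's median added came within 1.3 kcal/mol of the barrier at B3LYP-D3(BJ)/def2-TZVP in eight of ten or more of these steps: allow for as much on a next step of the class.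

Tried on this step: 11.8 kcal/mol expected, 11.2 kcal/mol found at B3LYP-D3(BJ)/def2-TZVP: off by 0.6 kcal/mol, inside the allowance.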